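`CC(=O)[N-:4][N+:1](C)=[CH2:8].Fc1ccc([C:3]#[CH:5])cc1>>CC(=O)[N:4]1[N:1](C)[CH2:8][CH:5]=[C:3]1c1ccc(F)cc1`

`CC(=O)[N-:4][N+:1](C)=[CH2:8].COB(OC)[C:3]#[CH:5]>>COB(OC)[C:3]1=[CH:5][CH2:8][N:1](C)[N:4]1C(C)=O`

Read from left to right, both reactions drawn here are of one class: each is a 1,3-dipolar cycloaddition of an azomethine imine to an alkyne.

The single change between the two structures is the group on C3: a 4-fluorophenyl group in the 4-fluorophenyl member, and in the dimethoxyboryl member a dimethoxyboryl group, attached through a boron atom that carries two methoxy groups. C3 is one of the two alkyne carbons and a reacting atom, so the changed group sits directly on an atom that gains a bond. The other alkyne carbon, C5, bears a hydrogen. The azomethine imine is the same molecule in both members: a methylene carbon, C8, is doubly bonded to N1, which carries a methyl group and a positive formal charge, and N1 is bonded to N4, which carries an acetyl group and a negative formal charge. In both members C8-C5 forms and N4-C3 forms. C8-N1 drops to a single bond and C5-C3 drops to a double bond, and no bond breaks outright. Each product holds a five-membered ring with two neighbouring nitrogen atoms. That ring runs from N4 through N1, C8 and C5 to C3 and closes back on N4, with its double bond between C5 and C3. The acetyl group stays on N4, the methyl group stays on N1, and the changed group stands on C3, next to N4.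

For either member a barrier is the height above the separated molecules; the numbers compared are electronic energies in the gas phase; two barriers that lie 1.0 kcal/mol or less apart count as too close to call; one set of geometries, from B3LYP-D3(BJ)/def2-SVP, serves both levels.

The barriers at B3LYP-D3(BJ)/def2-SVP are 5.9 kcal/mol for the 4-fluorophenyl member and 2.1 kcal/mol for the dimethoxyboryl member, a gap of 3.8 kcal/mol with the dimethoxyboryl member as the lower.

The 4-fluorophenyl member comes to a barrier of 9.3 kcal/mol at B3LYP-D3(BJ)/def2-TZVP, the dimethoxyboryl member to one of 6.9 kcal/mol; the dimethoxyboryl member's is the lower by 2.4 kcal/mol.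

With the change of level the 4-fluorophenyl member's barrier moves by +3.4 kcal/mol and the dimethoxyboryl member's by +4.8 kcal/mol; the gap, the dimethoxyboryl member's barrier less the 4-fluorophenyl member's, goes from -3.8 kcal/mol to -2.4 kcal/mol: a move of 1.4 kcal/mol.

Across 150 counted pairs of 171 reactions in this class, barriers move by 4.1 kcal/mol in the median, gaps by 0.2 kcal/mol, each taken without its sign; in eight of ten pairs the gap moves by 0.7 kcal/mol at most; taken over the 104 pairs whose gap is called at B3LYP-D3(BJ)/def2-SVP: the same order at B3LYP-D3(BJ)/def2-TZVP in 94, the other order in 1, too close to call in 9; this pair is among those counted.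

If a further pair of this class is in question, what the gap is at B3LYP-D3(BJ)/def2-SVP serves as the estimate at B3LYP-D3(BJ)/def2-TZVP, and eight of ten stay within 0.7 kcal/mol of that; the barriers themselves move at least twice as far: 4.1 kcal/mol in the median against 0.2 kcal/mol; these numbers leave aside how near either level comes to the truth.

Worked on this pair: a move of 1.4 kcal/mol, beyond the allowance of 0.7 kcal/mol; and the order stands: the lower barrier is the dimethoxyboryl member's at B3LYP-D3(BJ)/def2-SVP and at B3LYP-D3(BJ)/def2-TZVP.

How often such an estimate holds was counted on some computed cases of the class; for further cases it may hold less often.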